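`F/[CH:9]=[CH:4]/[CH:3]=[CH:2]/CCC/[CH:7]=[CH:8]/Cl`

Good, let us start with what has to be made and what has to give way: the bonds C9-C8 and C2-C7 have to form, and you can read both off the reaction as drawn, `F/[CH:9]=[CH:4]/[CH:3]=[CH:2]/CCC/[CH:7]=[CH:8]/Cl>>F[C@@H:9]1[CH:4]=[CH:3][C@@H:2]2CCC[C@@H:7]2[C@H:8]1Cl`.

As drawn, from left to right, this step is an intramolecular Diels-Alder reaction.

What else changes in the drawing? C4-C3 rises to a double bond, while C9-C4, C3-C2 and C8-C7 each drop to a single bond. Where do the substituents end up? Fluorine stays on C9 and chlorine stays on C8, and a chain of three methylene groups links C2 to C7. In the product, you count a six-membered ring fused to a five-membered ring. The ring fusion at the saddle point is cis.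

The saddle point and the minima on both sides were optimised at B3LYP-D3(BJ)/def2-SVP, and every other level you will meet today is a single point on those geometries. That leaves you with three questions. How high is the barrier at each level? What is the reaction energy at each level? And how far does each barrier lie from the value at the geometry's own level?

For everything that comes next, unless the sentence names something else, read every energy as electronic energy at B3LYP-D3(BJ)/def2-SVP in the gas phase and every barrier as measured from the reactant at its lowest located minimum.

Your reference is a barrier that comes to 24.1 kcal/mol above the reactant at its lowest located minimum, in electronic energy at B3LYP-D3(BJ)/def2-SVP in the gas phase. Now for the single points. The next two levels differ only in basis set. The first gives a barrier that comes to 22.3 kcal/mol above the reactant at its lowest located minimum, in electronic energy at PBE0-D3(BJ)/def2-SVP//B3LYP-D3(BJ)/def2-SVP in the gas phase. The second gives a barrier that comes to 24.8 kcal/mol above the reactant at its lowest located minimum, in electronic energy at PBE0-D3(BJ)/def2-TZVP//B3LYP-D3(BJ)/def2-SVP in the gas phase. Then comes a level that stands alone here, with a barrier that comes to 27.2 kcal/mol above the reactant at its lowest located minimum, in electronic energy at M06-2X/6-311+G(d,p)//B3LYP-D3(BJ)/def2-SVP in the gas phase. The final pair again differs only in basis set. Its first member brings a barrier that comes to 30.3 kcal/mol above the reactant at its lowest located minimum, in electronic energy at ωB97X-D/6-311+G(d,p)//B3LYP-D3(BJ)/def2-SVP in the gas phase. Its second member brings a barrier that comes to 31.8 kcal/mol above the reactant at its lowest located minimum, in electronic energy at ωB97X-D/def2-TZVP//B3LYP-D3(BJ)/def2-SVP in the gas phase.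

Now the reaction energies, in the same order. The geometry's own level has a reaction energy of -36.3 kcal/mol between the reactant and the product, each at its lowest located minimum, in electronic energy at B3LYP-D3(BJ)/def2-SVP in the gas phase. The first pair starts with a reaction energy of -45.2 kcal/mol between the reactant and the product, each at its lowest located minimum, in electronic energy at PBE0-D3(BJ)/def2-SVP//B3LYP-D3(BJ)/def2-SVP in the gas phase. Its partner has a reaction energy of -39.7 kcal/mol between the reactant and the product, each at its lowest located minimum, in electronic energy at PBE0-D3(BJ)/def2-TZVP//B3LYP-D3(BJ)/def2-SVP in the gas phase. The lone level has a reaction energy of -39.2 kcal/mol between the reactant and the product, each at its lowest located minimum, in electronic energy at M06-2X/6-311+G(d,p)//B3LYP-D3(BJ)/def2-SVP in the gas phase. The final pair opens with a reaction energy of -39.6 kcal/mol between the reactant and the product, each at its lowest located minimum, in electronic energy at ωB97X-D/6-311+G(d,p)//B3LYP-D3(BJ)/def2-SVP in the gas phase. Its partner has a reaction energy of -36.6 kcal/mol between the reactant and the product, each at its lowest located minimum, in electronic energy at ωB97X-D/def2-TZVP//B3LYP-D3(BJ)/def2-SVP in the gas phase.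

So what separates each barrier from your reference? Go through the levels once more, in the same order. For the first pair, going from B3LYP-D3(BJ)/def2-SVP to PBE0-D3(BJ)/def2-SVP//B3LYP-D3(BJ)/def2-SVP, in electronic energy in the gas phase, lowers the barrier, counted from the reactant at its lowest located minimum, by 1.8 kcal/mol. For its partner, going from B3LYP-D3(BJ)/def2-SVP to PBE0-D3(BJ)/def2-TZVP//B3LYP-D3(BJ)/def2-SVP, in electronic energy in the gas phase, moves the barrier, counted from the reactant at its lowest located minimum, by 0.7 kcal/mol: the two values count as about the same. For the lone level, going from B3LYP-D3(BJ)/def2-SVP to M06-2X/6-311+G(d,p)//B3LYP-D3(BJ)/def2-SVP, in electronic energy in the gas phase, raises the barrier, counted from the reactant at its lowest located minimum, by 3.1 kcal/mol. For the final pair, going from B3LYP-D3(BJ)/def2-SVP to ωB97X-D/6-311+G(d,p)//B3LYP-D3(BJ)/def2-SVP, in electronic energy in the gas phase, raises the barrier, counted from the reactant at its lowest located minimum, by 6.2 kcal/mol. And for its partner, going from B3LYP-D3(BJ)/def2-SVP to ωB97X-D/def2-TZVP//B3LYP-D3(BJ)/def2-SVP, in electronic energy in the gas phase, raises the barrier, counted from the reactant at its lowest located minimum, by 7.7 kcal/mol.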